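Bonds to make and break, read off `C/[C:2](=[CH:5]/[C:3](C(F)(F)F)=[O:9])[O:7][C:1](=O)C1CC1>>C[C:2](/[CH:5]=[C:3](/C(F)(F)F)[O:9][C:1](=O)C1CC1)=[O:7]`: O9-C1 forms and O7-C1 breaks.

The step drawn here, read from left to right, is a 1,5-shift of an acyl group between the two oxygens of an enol ester of a 1,3-dicarbonyl compound.

Now the reactant, piece by piece, for my own later use. It is one molecule, an enol ester, and its alkene is the C5-C2 double bond. C2 carries a methyl group and O7. O7 links C2 to the carbonyl carbon C1. C1 also holds an unlabelled carbonyl oxygen and a cyclopropyl group, whose three-membered carbon ring is drawn the same on both sides. C5 carries one hydrogen and is joined to C3. C3 is a ketone carbon: it holds O9 by a double bond and bears a trifluoromethyl group. As drawn, O7 and C3 are cis on the C5-C2 double bond, with the methyl group trans to C3.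

Trace the chain O7, C2, C5, C3, O9, with the acyl carbon C1 on the O7 end. C1 has to change oxygens, and the bonds of the chain reorganise in the same step. C3-C5 rises to a double bond. C2-O7 rises to a double bond. O9-C3 drops to a single bond. C5-C2 drops to a single bond.

The product is an enol ester of the other carbonyl group. O9 now carries the cyclopropanecarbonyl group, C3 bears O9 and the trifluoromethyl group on the new alkene, and C2 has become the ketone carbon of a methyl ketone. As drawn, O9 and C2 are cis on the C3-C5 double bond.

B3LYP-D3(BJ)/def2-SVP for energies, geometries and harmonic frequencies alike, an ideal gas at 298.15 K and 1 atm; in this class one molecule passes through the saddle point, and barriers count from the reactant at its lowest located minimum.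

Added here are the changes in zero-point energy and thermal enthalpy and the entropy term, which is minus the temperature times the change in entropy.

A correction of +0.3 kcal/mol leads from 14.8 kcal/mol in electronic energy to 15.1 kcal/mol in free energy.

One molecule keeps its translation and nearly all its rotation: the entropy term alone comes to +1.5 kcal/mol.

In the 213 reactions counted for this class the median correction is +0.7 kcal/mol, four in five from -0.2 kcal/mol to +1.6 kcal/mol; here it lies inside that range.

What to try on a further reaction of the class: add 0.7 kcal/mol, allow a margin of 0.9 kcal/mol; at least four cases in five stayed inside that.

Here: 15.5 kcal/mol by the sum, 15.1 kcal/mol by the calculation: 0.4 kcal/mol apart, inside the margin.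

How often such an estimate holds was counted on some computed cases of the class; for further cases it may hold less often.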